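`CC[CH:8]=[N+:6]=[N-:7].C[C:4]#[CH:3]>>CC[C@H:8]1[N:6]=[N:7][C:4](C)=[CH:3]1`

`CC[CH:8]=[N+:6]=[N-:7].CC(C)[C:4]#[CH:3]>>CC[C@H:8]1[N:6]=[N:7][C:4](C(C)C)=[CH:3]1`

Each of the two reactions drawn here, read from left to right, is a 1,3-dipolar cycloaddition of a diazo compound to an alkyne.

The one change between the two drawings sits on the alkyne: the methyl member has a methyl group on C4, and the isopropyl member has an isopropyl group on that atom. The rest of the drawing is shared. The diazo compound in both carries an ethyl group and a hydrogen on C8. C8 is joined to N6, which holds the formal positive charge, and N6 to the end atom N7, which holds the formal negative charge. The alkyne has its triple bond between C3 and C4, and C3 is the end carbon, bearing a hydrogen. Two bonds form in both reactions: C8-C3 and N7-C4. C8-N6 drops to a single bond, C3-C4 drops to a double bond, and no bond breaks outright. The changed group therefore stands directly on an atom that receives a new bond. Each product is a neutral five-membered ring of C8, N6, N7, C4 and C3, with one double bond between N6 and N7 and another between C4 and C3. C8 is the saturated ring carbon, still holding its ethyl group and hydrogen.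

The barriers are given in electronic energy, in the gas phase; at 1.0 kcal/mol or less a gap counts as too close to call; the geometries come from B3LYP-D3(BJ)/def2-SVP for both levels; for either member a barrier is the height above the separated molecules.

The barriers at B3LYP-D3(BJ)/def2-SVP are 11.9 kcal/mol for the methyl member and 10.4 kcal/mol for the isopropyl member: the isopropyl member has the lower barrier, by 1.5 kcal/mol.

The methyl member's barrier stands at 14.0 kcal/mol and the isopropyl member's at 13.0 kcal/mol at B3LYP-D3(BJ)/def2-TZVP: the two lie 1.0 kcal/mol apart, too close to call.

Set against B3LYP-D3(BJ)/def2-SVP, B3LYP-D3(BJ)/def2-TZVP moves the methyl member's barrier by +2.1 kcal/mol and the isopropyl member's by +2.6 kcal/mol; the isopropyl member's barrier less the methyl member's makes a gap of -1.5 kcal/mol before the change and of -1.0 kcal/mol after, a move of 0.5 kcal/mol.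

For the 560 pairs counted in this class, which 484 reactions make up, 2.5 kcal/mol is the median size of a barrier's move and 0.4 kcal/mol that of a gap's; eight of ten gaps move by 1.0 kcal/mol or less; of the 403 pairs with a called gap at B3LYP-D3(BJ)/def2-SVP the order is the same at B3LYP-D3(BJ)/def2-TZVP for 353, the other way round for 1 and too close to call for 49; this pair is among those counted.

With a further pair of the class in view, the gap at B3LYP-D3(BJ)/def2-TZVP is usually found within 1.0 kcal/mol of the gap at B3LYP-D3(BJ)/def2-SVP; against a gap's 0.4 kcal/mol, a barrier's own median move is 2.5 kcal/mol: twice as much or more; these numbers are on the change of level alone, not on how true either level is.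

Worked on this pair: a move of 0.5 kcal/mol, within the allowance of 1.0 kcal/mol; the order of the two is called at B3LYP-D3(BJ)/def2-SVP and too close to call at B3LYP-D3(BJ)/def2-TZVP.

How often such an estimate holds was counted on some computed cases of the class; for further cases it may hold less often.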